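`C[C:2]#[N+:8][S-:6].C/[N:9]=[CH:5]/CC(F)F`

The bonds to look for in this drawing are C2-C5, S6-N9, C2-N8 and C5-N9: `C[C:2]#[N+:8][S-:6].C/[N:9]=[CH:5]/CC(F)F>>C[C:2]1=[N:8][S:6][N:9](C)[C@H:5]1CC(F)F`. As drawn, from left to right, this step is a 1,3-dipolar cycloaddition of a nitrile sulfide to an imine. This way round is one of two ways in which these two partners could add; calculation alone does not settle which way such partners take in an experiment. As a bench chemist I start with the two bottles on the left. The nitrile sulfide `C[C:2]#[N+:8][S-:6]` is drawn with a triple bond, C2-N8, a formal plus charge on N8 and a formal minus charge on S6. C2 carries a methyl group. The imine `C/[N:9]=[CH:5]/CC(F)F` has its double bond between C5 and N9. N9 carries a methyl group, and C5 carries a hydrogen and a difluoroethyl group, with both fluorines on the end carbon of that chain. On the right stands one molecule, `C[C:2]1=[N:8][S:6][N:9](C)[C@H:5]1CC(F)F`, neutral as drawn, with a five-membered ring. C2-C5 forms and joins the nitrile carbon to the imine carbon. S6-N9 forms in the same step and joins the sulfur to the imine nitrogen. C2-N8 goes from a triple bond to a double bond. C5-N9 drops to a single bond. Each of these two pairs of atoms gives up one bond of its multiple bond and stays joined. C5 is a stereocentre on the right, drawn with one definite configuration. Throughout this class two molecules become one; a single level serves throughout, B3LYP-D3(BJ)/def2-SVP in the gas phase, for geometries and harmonic frequencies too; a reaction energy here is the product side's energy less the reactant side's, taken between the separate, relaxed molecules of the two sides. In electronic energy the reaction energy is -29.1 kcal/mol, with zero-point energy -25.2 kcal/mol: this step's correction comes to +3.9 kcal/mol. Zero-point energy is what vibrations hold even at absolute zero; where two molecules join, part of their translation and rotation turns into new vibrations, which add to the product side's zero-point energy. Across all classes, over 22,029 computed steps in which two molecules become one (none larger than 28 non-hydrogen atoms), the correction has a median of +4.5 kcal/mol, and four in five lie between +3.4 kcal/mol and +5.6 kcal/mol; a step of an unknown class can go by this: add 4.5 kcal/mol to its electronic reaction energy, give or take 1.1 kcal/mol. That margin comes from the classes counted, most of them cycloadditions, and holds less often outside them. In this class by itself 69 steps are counted: a median correction of +3.9 kcal/mol, with four in five from +3.4 kcal/mol to +4.7 kcal/mol; this step's own correction lies inside that range. The reaction energy with zero-point energy of a further step of this class is estimated by its electronic reaction energy plus 3.9 kcal/mol, the margin being 0.8 kcal/mol, that range's farthest reach from its median; a margin here is on the correction alone, not on the reaction energy's own accuracy. Here the rule by the count of molecules yields -24.6 kcal/mol and the calculation -25.2 kcal/mol: a gap of 0.6 kcal/mol, inside that rule's margin of 1.1 kcal/mol. With the class's median, -29.1 kcal/mol plus 3.9 kcal/mol, the estimate for this step, -25.2 kcal/mol, meets the computed value to the tenth; here the class's rule comes nearer. B3LYP-D3(BJ)/def2-SVP puts this step's electronic reaction energy too high: on the same geometries ωB97M-V/def2-TZVP gives -37.4 kcal/mol.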